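Problem as set: take `[H]/N=[C:8](/[N:1]=[C:5](C)[CH3:7])[C:9](=C)N>>C[C:5]([N:1]=[C:8]=N)=[CH2:7].C=[CH:9]N`, where one molecule falls apart into two. How high is the barrier above the reactant, and what is the reaction energy? The RGD1 data set gives the saddle point and the energies: electronic energies at B3LYP-D3/TZVP in the gas phase, each side as the set optimised it, each molecule on its own. Ours, on the set's geometries, are the bond orders (Wiberg, IAO basis) and the IAO charges, at B3LYP-D3(BJ)/def2-SVP. The set assigned the saddle point to this reaction with a trained classifier, and it reports no path followed from it at a DFT level.

Solution. Read the structures. In the reactant H7 sits on the methyl carbon C7, and C7 is attached to C5, the imine carbon double-bonded to N1. N1 is bonded to C8, and C8 carries C9. In the products the former H7 is on C9 and the two fragments are separate. So C9-H7 forms, while C7-H7 breaks and C8-C9 breaks. As drawn, C7-C5 rises to a double bond, C5-N1 drops to a single bond, and C8-N1 rises to a double bond. The reacting atoms H7, C7, C5, N1, C8 and C9 form a ring of six atoms at the transition state.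

What would one estimate without a computer? The forecaster reasoned that the hydrogen is delivered to a trigonal carbon at the very site of the bond being cut, which it thought costly. It reasoned that the bond to be cut is strong, since it joins two trigonal carbons in conjugation. The forecaster thought the amino group and the amidine nitrogens would help somewhat. By analogy with related eliminations giving cumulenes, it expected a barrier in their range. The forecaster assumed a late transition state, so the carbon-carbon bond should be clearly stretched and the hydrogen should be somewhat beyond the middle of its transfer.

Now the geometry of the ring. The optimised saddle point has lengths of 1.28 Å for C9-H7 and 1.54 Å for C7-H7 and 1.91 Å for C8-C9 at the transition state. For the bond that gives up the hydrogen, the forecast of 1.45 Å for C7-H7 is 0.09 Å shorter than the calculated value and counts as a hit. The forecast of 2.00 Å for C8-C9 is 0.09 Å longer than the calculated value and counts as a hit. In bond orders, on average the three forming and breaking bonds stand at 57% of their change in bond order.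

Then the energies. The calculation finds a barrier above the reactant that comes to 68.1 kcal/mol. On the height, the blind forecast of 78.0 kcal/mol for the barrier lies 9.9 kcal/mol over the calculated value. Comparing the two sides yields a reaction energy that comes to 24.6 kcal/mol. For the way back there is a reverse barrier above the separate products that comes to 43.5 kcal/mol.

Answer: a barrier of 68.1 kcal/mol above the reactant at B3LYP-D3/TZVP; a reaction energy of 24.6 kcal/mol at B3LYP-D3/TZVP.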